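Let us put the two structures side by side on the board. The forecaster's first thought on seeing them would be of a valence isomerisation. We start from `Nc1c[nH]cc1N`, a five-membered ring with one ring nitrogen and two amino groups. We end at `NC1=C(N)C2NC12`, where a three-membered ring shares an edge with a four-membered one. With labels the step is `N[c:1]1[c:2](N)[cH:3][nH][cH:9]1>>N[C:1]1=[C:2](N)[CH:3]2N[CH:9]12`. C3 and C9 are the two carbons next to the ring nitrogen, and C9-C3 forms. As drawn, C1-C2 rises to a double bond, while C1-C9 and C2-C3 drop to single bonds. The amino groups sit on C1 and C2, away from the new bond.

Now we retell how the forecaster went on from there. The forecaster pictured a four-electron ring closure across the carbons. It reasoned that the ring would force this closure into the thermally disfavoured sense. The forecaster argued that the special stabilisation of the planar five-membered ring would be given up, and that two small fused rings would have to be built in exchange. Both factors should put the product high above the reactant and should make the barrier very high. The amino groups were expected to act as spectators, which should change the barrier only marginally. The forecaster concluded that a climb of this kind should bring a late transition state. It expected the forming bond to be advanced at that point but still longer than an ordinary single bond.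

We turn to the calculation, and we begin with geometry. The optimised saddle point has C9-C3 measuring 2.01 Å at the transition state, and once the bond is made we find C9-C3 measuring 1.48 Å at the product end of the path. On that distance, the blind forecast of 2.00 Å for C9-C3 at the transition state is 0.01 Å shorter than the calculated value and counts as a hit.

Next we ask how far the electrons have come, and for that we need one convention: by bond order is meant the Wiberg bond order in the IAO basis, by charge the IAO charge, at B3LYP-D3(BJ)/def2-SVP. The new contact carries a bond order of 0.51 for C9-C3 at the transition state. Around the carbon frame we read a bond order of 1.08 for C1-C9, a bond order of 1.53 for C1-C2 and a bond order of 1.01 for C2-C3. The two closing carbons can also be looked at by charge. We go from -0.12 e on C9 at the reactant end of the path to 0.07 e on C9 at the transition state. Its partner goes from -0.17 e on C3 at the reactant end of the path to -0.32 e on C3 at the transition state. As a share of the whole change, C9-C3 stands at 45% of its change in bond order. The computed path adds that the path runs in one stage. Where does that place the saddle point along the way? The blind forecast that the transition state would be late does not hold: the saddle point is central.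

What remains is the energy, and again we fix our terms before we write anything on the board: unless something else is named, an energy here is an electronic energy at ωB97M-V/def2-TZVP on geometries from B3LYP-D3(BJ)/def2-SVP in the gas phase, and a barrier is counted from the minimum at the reactant end of the path. The two ends of the path are separated by a 63.6 kcal/mol reaction energy in electronic energy between the minima at the two ends of the path at ωB97M-V/def2-TZVP//B3LYP-D3(BJ)/def2-SVP in the gas phase. For the height of the climb we have three functionals on one geometry. One of them yields a 98.3 kcal/mol barrier in electronic energy above the minimum at the reactant end of the path at B3LYP-D3(BJ)/def2-SVP in the gas phase. A second one puts down a 98.2 kcal/mol barrier in electronic energy above the minimum at the reactant end of the path at M06-2X/def2-TZVP//B3LYP-D3(BJ)/def2-SVP in the gas phase. The third, our reference, comes to a 96.3 kcal/mol barrier in electronic energy above the minimum at the reactant end of the path at ωB97M-V/def2-TZVP//B3LYP-D3(BJ)/def2-SVP in the gas phase. Against this value, the blind forecast of 80.0 kcal/mol for the barrier in electronic energy above the minimum at the reactant end of the path at ωB97M-V/def2-TZVP//B3LYP-D3(BJ)/def2-SVP in the gas phase lies 16.3 kcal/mol under the calculated value.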